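Read the drawing before anything else: `C/[CH:9]=[CH:5]/[CH:2]=[CH2:4].C[C:8](C=O)=[CH2:6]>>C[C@@H:9]1[CH:5]=[CH:2][CH2:4][CH2:6][C@:8]1(C)C=O`. The diene `C/[CH:9]=[CH:5]/[CH:2]=[CH2:4]` carries a methyl group on C9, one of its two ends, and its other end, C4, is a plain methylene. The dienophile `C[C:8](C=O)=[CH2:6]` has a methyl group and a formyl group on C8, and its other carbon, C6, is again a plain methylene. Two bonds form, C4-C6 and C9-C8, and a ring of six carbons closes. C6-C8 drops to a single bond, C5-C9 and C4-C2 drop to single bonds, and C2-C5 rises to a double bond.

The second member keeps the dienophile and swaps one group on the diene, the methyl on C9 for a nitro group: `O=[N+]([O-])/[CH:9]=[CH:5]/[CH:2]=[CH2:4]`. The swap sits directly on an atom that gains a bond, and the new bond at that atom joins it to the carbon holding the formyl group.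

The forecaster reasoned that the methyl group would raise the diene's filled orbital and speed the reaction with an electron-poor partner. The nitro group should pull electron density out of the diene, and the forecaster thought that this would weaken the match between the partners. The forecaster argued that the nitro group would also lose its conjugation with the diene as C9 became tetrahedral. The forecaster concluded that the methyl member would have the lower barrier and that the nitro member would lie above it.

Unless the sentence names something else, read every energy as electronic energy at ωB97M-V/def2-TZVP on geometries from B3LYP-D3(BJ)/def2-SVP in the gas phase and every barrier as measured from the separated molecules. The blind forecast that the methyl member would have the lower barrier does not hold: the barrier in electronic energy above the separated molecules at ωB97M-V/def2-TZVP//B3LYP-D3(BJ)/def2-SVP in the gas phase for the nitro member, 17.7 kcal/mol, is lower than that for the methyl member, 19.1 kcal/mol. As for the size of the difference, the blind forecast of 2.5 kcal/mol for the gap by which the methyl member would lie below the other, both barriers taken in electronic energy above the separated molecules at ωB97M-V/def2-TZVP//B3LYP-D3(BJ)/def2-SVP in the gas phase, came out 3.9 kcal/mol too large.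

In the calculation, the barrier in electronic energy above the separated molecules at ωB97M-V/def2-TZVP//B3LYP-D3(BJ)/def2-SVP in the gas phase of the nitro member lies 1.4 kcal/mol below that of the methyl member. Set beside that, the barrier in electronic energy above the separated molecules at B3LYP-D3(BJ)/def2-SVP in the gas phase for the nitro member, 9.1 kcal/mol, is lower than that for the methyl member, 11.5 kcal/mol. The step ends in `C[C@@H]1C=CCC[C@]1(C)C=O` for the methyl member and `C[C@]1(C=O)CCC=C[C@H]1[N+](=O)[O-]` for the nitro member. Between those two end points, the reaction energy in electronic energy between the separate, relaxed molecules of the two sides at ωB97M-V/def2-TZVP//B3LYP-D3(BJ)/def2-SVP in the gas phase for the methyl member, -40.0 kcal/mol, is higher than that for the nitro member, -42.4 kcal/mol.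

Now to the top of the climb, where the transition state of each member is endo, with the formyl group s-cis to the reacting C6-C8 double bond. The charges are IAO charges and the bond orders are of Wiberg's kind, in the IAO basis, at B3LYP-D3(BJ)/def2-SVP. The group that was changed stands on C9, and C9-C8 is the new bond that touches it directly. The other new bond, C4-C6, joins the two methylene ends on the opposite side of the ring. A chemist wants to see how these two bonds stand in each member. C4-C6 is further along than C9-C8 at the transition state of the methyl member. Turning to the nitro group, at the transition state of the nitro member, C9-C8 is less advanced than C4-C6. For the pair as a whole, the transition state is early in both members. On the new bonds and on two of the carbons, the two members are about the same in the share of its change in bond order that C4-C6 has made, the share of its change in bond order that C9-C8 has made, the charge on C9 and the charge on C6, all at the transition state.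

The charges on C4 and C8 remain to be read. At the methylene end of the diene, the charge on C4 at the transition state of the methyl member, -0.25 e, is more negative than that at the transition state of the nitro member, -0.22 e. At the carbon holding the methyl and formyl groups, the charge on C8 at the transition state of the methyl member, -0.05 e, is more negative than that at the transition state of the nitro member, 0.00 e.

Does the charge on C8 at the transition state go along with the barrier here?

In this pair the lower barrier in electronic energy above the separated molecules at ωB97M-V/def2-TZVP//B3LYP-D3(BJ)/def2-SVP in the gas phase goes with the less negative charge on C8 at the transition state.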